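`COC(=O)C[N:2]=[N+:6]=[N-:9].C/[CH:1]=[CH:4]/CO`

Start with what sits on the reacting atoms. N2, one end of the azide, carries a methylene group, and that methylene carries the ester group. N9, the other end, carries no substituent. On the alkene, C1 bears a methyl group and C4 a hydroxymethyl group. Here is the step as drawn: `COC(=O)C[N:2]=[N+:6]=[N-:9].C/[CH:1]=[CH:4]/CO>>COC(=O)C[N:2]1[N:6]=[N:9][C@@H:1](C)[C@@H:4]1CO`. Which bonds must change? Two bonds form, N2-C4 and N9-C1, and C4-C1 and N2-N6 each drop to a single bond. The product holds a five-membered ring.

As drawn, from left to right, this step is a 1,3-dipolar cycloaddition of an azide to an alkene.

How high should the climb be? The forecaster reasoned that the methyl and hydroxymethyl groups leave an ordinary internal alkene. It reasoned that substitution at both carbons would raise the barrier somewhat above that of a terminal alkene. The forecaster thought the ester group would help the azide only weakly through the saturated carbon. And how far downhill should the step run? The forecaster reasoned that two pi bonds become two sigma bonds and that the step should be clearly downhill. It expected the loss of the linear azide and the two adjacent ring substituents to temper that gain.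

Now you need a convention. Here the level is ωB97M-V/def2-TZVP//B3LYP-D3(BJ)/def2-SVP in the gas phase, energies are told in electronic energy and a barrier is measured from the separated molecules, save where something else is named.

So how high is the climb? The calculation gives a barrier that comes to 16.0 kcal/mol above the separated molecules, in electronic energy at ωB97M-V/def2-TZVP//B3LYP-D3(BJ)/def2-SVP in the gas phase. The blind forecast of 23.0 kcal/mol for the barrier in electronic energy above the separated molecules at ωB97M-V/def2-TZVP//B3LYP-D3(BJ)/def2-SVP in the gas phase came out 7.0 kcal/mol too high.

Now change the kind of energy, one step at a time. Adding the vibrational ground state, you arrive at a barrier that comes to 17.5 kcal/mol above the separated molecules, in electronic energy with zero-point energy at ωB97M-V/def2-TZVP//B3LYP-D3(BJ)/def2-SVP in the gas phase. Enthalpy brings a barrier that comes to 16.8 kcal/mol above the separated molecules, in enthalpy at ωB97M-V/def2-TZVP//B3LYP-D3(BJ)/def2-SVP in the gas phase.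

The free energy of activation is the difference in free energy between the saddle point and its starting point, the quantity that enters a rate expression. The harmonic treatment yields a barrier that comes to 30.7 kcal/mol above the separated molecules, in free energy (harmonic, 1 atm) at ωB97M-V/def2-TZVP//B3LYP-D3(BJ)/def2-SVP in the gas phase. Treat the low modes differently and you have a barrier that comes to 31.4 kcal/mol above the separated molecules, in free energy (low modes after Grimme, 1 atm) at ωB97M-V/def2-TZVP//B3LYP-D3(BJ)/def2-SVP in the gas phase. Now change the standard state. The harmonic treatment then yields a barrier that comes to 28.8 kcal/mol above the separated molecules, in free energy (harmonic, 1 M) at ωB97M-V/def2-TZVP//B3LYP-D3(BJ)/def2-SVP in the gas phase. The low-mode treatment yields a barrier that comes to 29.5 kcal/mol above the separated molecules, in free energy (low modes after Grimme, 1 M) at ωB97M-V/def2-TZVP//B3LYP-D3(BJ)/def2-SVP in the gas phase.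

What if you keep the geometries and change the method? With the saddle point and the minima on both sides kept as optimised at B3LYP-D3(BJ)/def2-SVP, the barrier in electronic energy above the separated molecules in the gas phase comes to 7.9 kcal/mol at B3LYP-D3(BJ)/def2-SVP, 7.1 kcal/mol at B3LYP-D3(BJ)/6-31G(d), 13.2 kcal/mol at M06-2X/6-31G(d), 18.0 kcal/mol at ωB97X-D/def2-TZVP and 16.0 kcal/mol at ωB97M-V/def2-TZVP. Take these methods one by one against the method of the geometry. With B3LYP-D3(BJ)/def2-SVP as the reference, B3LYP-D3(BJ)/6-31G(d)//B3LYP-D3(BJ)/def2-SVP moves the barrier, counted from the separated molecules, by no more than 0.8 kcal/mol, in electronic energy in the gas phase: the two values count as about the same. Moving along the row, with B3LYP-D3(BJ)/def2-SVP as the reference, M06-2X/6-31G(d)//B3LYP-D3(BJ)/def2-SVP gives a barrier, counted from the separated molecules, that is 5.3 kcal/mol higher, in electronic energy in the gas phase. At the next stop, with B3LYP-D3(BJ)/def2-SVP as the reference, ωB97X-D/def2-TZVP//B3LYP-D3(BJ)/def2-SVP gives a barrier, counted from the separated molecules, that is 10.1 kcal/mol higher, in electronic energy in the gas phase.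

Now put a continuum around the molecules. At B3LYP-D3(BJ)/def2-SVP, in electronic energy, a conductor-like polarizable continuum model of acetonitrile in place of the gas phase raises the barrier, counted from the separated molecules, by 3.2 kcal/mol. Next, at B3LYP-D3(BJ)/def2-SVP, in electronic energy, the SMD (solvation model based on density) continuum model of acetonitrile in place of the gas phase raises the barrier, counted from the separated molecules, by 1.9 kcal/mol. Switch the solvent and, at B3LYP-D3(BJ)/def2-SVP, in electronic energy, a conductor-like polarizable continuum model of toluene in place of the gas phase raises the barrier, counted from the separated molecules, by 1.8 kcal/mol. With the other model for that solvent, at B3LYP-D3(BJ)/def2-SVP, in electronic energy, the SMD (solvation model based on density) continuum model of toluene in place of the gas phase moves the barrier, counted from the separated molecules, by 0.3 kcal/mol: the two values count as about the same.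

Where does the step lead? The path has a reaction energy that comes to -26.8 kcal/mol between the minima at the two ends of the path, in electronic energy at ωB97M-V/def2-TZVP//B3LYP-D3(BJ)/def2-SVP in the gas phase. The same path also has a reaction energy that comes to -21.9 kcal/mol between the minima at the two ends of the path, in electronic energy at B3LYP-D3(BJ)/def2-SVP in the gas phase. The two sides have a reaction energy that comes to -38.6 kcal/mol between the separate, relaxed molecules of the two sides, in electronic energy at ωB97M-V/def2-TZVP//B3LYP-D3(BJ)/def2-SVP in the gas phase. The blind forecast of -26.0 kcal/mol for the reaction energy in electronic energy between the separate, relaxed molecules of the two sides at ωB97M-V/def2-TZVP//B3LYP-D3(BJ)/def2-SVP in the gas phase came out 12.6 kcal/mol too high.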